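`c1ccc([C:1]#[N+:4][S-:8])cc1.CCOC[C:9]#[CH:5]`

Notes to self, on what "the barrier" means for this one. On one side a phenyl ring sits on C1, and C1 is triple-bonded to N4, which is drawn with the positive charge. N4 also carries S8, which is drawn with the negative charge. The other molecule is a terminal alkyne: C5 bears the hydrogen, and C9 bears the ethoxymethyl group. The step as drawn: `c1ccc([C:1]#[N+:4][S-:8])cc1.CCOC[C:9]#[CH:5]>>CCOC[c:9]1[c:1](-c2ccccc2)[n:4][s:8][cH:5]1`. As drawn, from left to right, this step is a 1,3-dipolar cycloaddition of a nitrile sulfide to an alkyne.

Two bonds form, C1-C9 and S8-C5. That puts C1 next to C9, so the two substituted carbons become neighbours, and C5 with its hydrogen ends up on sulfur. The product is drawn with a five-membered ring, and the phenyl ring stays attached to it as a substituent.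

There is one saddle point here, but several numbers can be quoted for its height. What exactly am I quoting when I write "the barrier"? Which kind of energy, counted from which zero? What becomes of the number when the geometries stay fixed and the level changes? And what becomes of it when a continuum solvent comes in?

Convention for these notes: energies are given in electronic energy at ωB97M-V/def2-TZVP//B3LYP-D3(BJ)/def2-SVP in the gas phase and a barrier is counted from the separated molecules, unless something else is named. For this saddle point the calculation arrives at an 11.7 kcal/mol barrier at ωB97M-V/def2-TZVP//B3LYP-D3(BJ)/def2-SVP in the gas phase, in electronic energy, above the separated molecules.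

Now the level. The structures stay exactly as they are, and only the energy evaluated on them is swapped. With the saddle point and the minima on both sides kept as optimised at B3LYP-D3(BJ)/def2-SVP, the barrier in electronic energy above the separated molecules in the gas phase comes to 7.4 kcal/mol at B3LYP-D3(BJ)/def2-SVP, 7.6 kcal/mol at B3LYP-D3(BJ)/6-31G(d), 13.1 kcal/mol at ωB97X-D/6-311+G(d,p) and 11.7 kcal/mol at ωB97M-V/def2-TZVP. Two of these comparisons are worth writing out, each against the level that produced the geometries. Set against B3LYP-D3(BJ)/def2-SVP, B3LYP-D3(BJ)/6-31G(d)//B3LYP-D3(BJ)/def2-SVP moves the barrier, counted from the separated molecules, by 0.2 kcal/mol: the two values count as about the same; both barriers are in electronic energy in the gas phase. The second comparison uses the same reference. Set against B3LYP-D3(BJ)/def2-SVP, ωB97X-D/6-311+G(d,p)//B3LYP-D3(BJ)/def2-SVP raises the barrier, counted from the separated molecules, by 5.7 kcal/mol; both barriers are in electronic energy in the gas phase.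

Last, the medium. Starting with one solvent, at B3LYP-D3(BJ)/def2-SVP, in electronic energy, a conductor-like polarizable continuum model of acetonitrile in place of the gas phase raises the barrier, counted from the separated molecules, by 2.8 kcal/mol. With the second model for that solvent, at B3LYP-D3(BJ)/def2-SVP, in electronic energy, the SMD (solvation model based on density) continuum model of acetonitrile in place of the gas phase raises the barrier, counted from the separated molecules, by 3.4 kcal/mol. Moving to the other solvent, at B3LYP-D3(BJ)/def2-SVP, in electronic energy, a conductor-like polarizable continuum model of toluene in place of the gas phase raises the barrier, counted from the separated molecules, by 1.4 kcal/mol. With its second model, at B3LYP-D3(BJ)/def2-SVP, in electronic energy, the SMD (solvation model based on density) continuum model of toluene in place of the gas phase raises the barrier, counted from the separated molecules, by 2.9 kcal/mol.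

Where does the step lead? Two numbers again, one for each level.

The path has a -70.3 kcal/mol reaction energy at B3LYP-D3(BJ)/def2-SVP in the gas phase, in electronic energy, between the minima at the two ends of the path.

The step closes on a -78.0 kcal/mol reaction energy at ωB97M-V/def2-TZVP//B3LYP-D3(BJ)/def2-SVP in the gas phase, in electronic energy, between the minima at the two ends of the path.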